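Let us put the two reactions side by side on the board. We start with the 3,5-difluorophenyl case as drawn: `[CH:8]#[N+:7][CH2-:9].C[C:4]#[C:3]c1cc(F)cc(F)c1>>C[C:4]1=[C:3](c2cc(F)cc(F)c2)[CH2:9][N:7]=[CH:8]1`. The partner `[CH:8]#[N+:7][CH2-:9]` is common to both members, with a methylene end, C9, and a terminal carbon, C8. The alkyne is `C[C:4]#[C:3]c1cc(F)cc(F)c1` in one member and `C[C:4]#[C:3]COC(C)=O` in the other. In both, C4 carries a methyl group. C3 carries the group we change: a 3,5-difluorophenyl ring in one member, an acetoxymethyl group in the other. Two bonds form, C8-C4 and C9-C3. So the changed group sits directly on a reacting atom. The drawn product holds a five-membered ring.

What would one expect from these structures alone? The forecaster pictured the partner as a nucleophilic dipole that would attack most readily an alkyne with a low-lying empty orbital. The forecaster reasoned that conjugation with the aryl ring would lower that orbital. It reasoned that the two fluorines would pull further density from the ring. The forecaster argued that the ester would exert only a weak inductive pull through one carbon. It judged that the acetoxymethyl alkyne would stay essentially unactivated. The forecaster expected the 3,5-difluorophenyl member to have the lower barrier, and it guessed a size for the gap.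

Energies are given in electronic energy at ωB97M-V/def2-TZVP//B3LYP-D3(BJ)/def2-SVP in the gas phase, unless something else is named, and a barrier is counted from the complex of the two partners. The blind forecast that the 3,5-difluorophenyl member would have the lower barrier holds: the barrier in electronic energy above the complex of the two partners at ωB97M-V/def2-TZVP//B3LYP-D3(BJ)/def2-SVP in the gas phase for the 3,5-difluorophenyl member, 13.3 kcal/mol, is lower than that for the acetoxymethyl member, 14.5 kcal/mol. On the size of the gap, the blind forecast of 4.0 kcal/mol for the gap by which the 3,5-difluorophenyl member would lie below the other, both barriers taken in electronic energy above the complex of the two partners at ωB97M-V/def2-TZVP//B3LYP-D3(BJ)/def2-SVP in the gas phase, came out 2.8 kcal/mol too large. From one member to the other, the barrier in electronic energy above the complex of the two partners at ωB97M-V/def2-TZVP//B3LYP-D3(BJ)/def2-SVP in the gas phase of the 3,5-difluorophenyl member lies 1.2 kcal/mol below that of the acetoxymethyl member.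

Now we take each transition state in turn and read the bonds one at a time. The bond orders are of Wiberg's kind, in the IAO basis, at B3LYP-D3(BJ)/def2-SVP. The changed group stands on C3. The bond to ask about is C9-C3, then C8-C4. How far has each come? The two members are about the same in the mean share of their change in bond order that the two forming bonds have made, the share of its change in bond order that C8-C4 has made and the share of its change in bond order that C9-C3 has made, all at the transition state. Within the acetoxymethyl member, at the transition state of the acetoxymethyl member, C8-C4 and C9-C3 are about equally far along. How evenly do the two bonds change in each member? The synchronicity at the transition state of the acetoxymethyl member, 0.98, is larger than that at the transition state of the 3,5-difluorophenyl member, 0.86. And where on the path does each saddle point stand? The transition state is early in both members.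

What about the end of the path? The reaction energy in electronic energy between the minima at the two ends of the path at ωB97M-V/def2-TZVP//B3LYP-D3(BJ)/def2-SVP in the gas phase for the acetoxymethyl member, -90.0 kcal/mol, and that for the 3,5-difluorophenyl member, -89.4 kcal/mol, are about the same.

One last pair goes on the board. The 3,5-difluorophenyl member has a 12.1 kcal/mol barrier in electronic energy above the complex of the two partners at B3LYP-D3(BJ)/def2-SVP in the gas phase for the 3,5-difluorophenyl member. The acetoxymethyl member has a 14.4 kcal/mol barrier in electronic energy above the complex of the two partners at B3LYP-D3(BJ)/def2-SVP in the gas phase for the acetoxymethyl member.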